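`CC(C)[C-:5]([N+:8]#[C:1]C)[CH:10]=[C:6](C)[CH3:7]`

Bonds to make and break: H7-C1 forms and H7-C7 breaks, and the drawing to read them from is `CC(C)[C-:5]([N+:8]#[C:1]C)[CH:10]=[C:6](C)[CH3:7]>>CC(C)[C:5](/[N:8]=[CH:1]/C)=[CH:10]/[C:6](C)=[CH2:7]`. As drawn, from left to right, this step is a [1,6] shift of hydrogen from a methyl group, cis to the dipole on the far carbon of the vinyl group, to the nitrile carbon of a C-vinyl nitrile ylide, giving a 2-azatriene. In the ylide, C5 carries the formal minus charge and N8 the formal plus. C5 is bonded to N8, to C10 and to an isopropyl group. N8 is triply bonded to C1, and C1 has a methyl group as its one other substituent. On the vinyl side, C10 bears one hydrogen and is doubly bonded to C6, and C6 holds two methyl groups, one of them C7, the carbon with H7 on it. H7 passes from C7 to C1. C7 keeps two hydrogens as a terminal methylene, and C7-C6 rises to a double bond. C6-C10 drops to a single bond, while C10-C5 rises to a double bond. C1 ends up with the former H7 and its methyl group, doubly bonded to N8. The product carries no formal charge. Each barrier stands above the reactant at its lowest located minimum; one level serves throughout, B3LYP-D3(BJ)/def2-SVP, and the energies are electronic; the geometries are those optimised in the gas phase, and a solvent model enters by single-point energies on them. The barrier of this step is 12.3 kcal/mol in a conductor-like polarizable continuum model of acetonitrile, 13.0 kcal/mol in the SMD (solvation model based on density) continuum model of acetonitrile; that makes a shift of +0.7 kcal/mol. Among the steps counted for the class, 166 in all, the shift of the barrier has +0.6 kcal/mol as its median and +0.5 kcal/mol to +0.8 kcal/mol as the span of eight in ten; this step is one of the counted; it lies within that span. For a further step that belongs to this class, to get the barrier in the SMD model of acetonitrile, add 0.6 kcal/mol to the one in the conductor-like model of acetonitrile; the margin that goes with the estimate is 0.2 kcal/mol (so far does the span reach from its median); such a margin leaves each model's own error aside. Taking this step as the case, 12.3 kcal/mol plus 0.6 kcal/mol is 12.9 kcal/mol, and the calculation in the SMD model of acetonitrile has 13.0 kcal/mol, so that 0.1 kcal/mol lies between the two, inside the margin; with nothing added the gap would be 0.7 kcal/mol.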